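The bonds to make can be read straight off the drawing `F[C:9](=[CH2:7])[CH:3]=[O:6].CC(C)(C)O/[CH:8]=[CH:1]\C>>CC(C)(C)O[C@@H:8]1[O:6][CH:3]=[C:9](F)[CH2:7][C@@H:1]1C`: C7-C1 forms and O6-C8 forms. No bond breaks outright, but the drawing shows a shuffle of double bonds as well. C7-C9 drops to a single bond, C3-O6 drops to a single bond, C1-C8 drops to a single bond, and C9-C3 rises to a double bond. As drawn, from left to right, this step is a hetero-Diels-Alder reaction of a heterodiene with an alkene. The new ring of the product holds six atoms, with the fluorine on C9, the methyl group on C1 and the tert-butoxy group on C8.

The structures were optimised at B3LYP-D3(BJ)/def2-SVP, and each of the other levels here is a single point on those same structures. At the saddle point the reacting atoms form a ring of six atoms, and the shape is exo, with the methyl group as reference. As a synthetic chemist I have two plain questions. How high is that saddle point, and how much energy separates the two sides? A third comes with them: how far do those numbers differ from level to level?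

To start, what follows is electronic energy at B3LYP-D3(BJ)/def2-SVP in the gas phase, with each barrier counted from the separated molecules, wherever nothing else is named. For the climb, the starting number is a 10.1 kcal/mol barrier in electronic energy above the separated molecules at B3LYP-D3(BJ)/def2-SVP in the gas phase. The two sides of the equation stand at a reaction energy of -35.4 kcal/mol in electronic energy between the separate, relaxed molecules of the two sides at B3LYP-D3(BJ)/def2-SVP in the gas phase.

Now take M06-2X/6-31G(d). On the same structures, the calculation gives a 15.1 kcal/mol barrier in electronic energy above the separated molecules at M06-2X/6-31G(d)//B3LYP-D3(BJ)/def2-SVP in the gas phase. For the two sides, this single point gives a reaction energy of -42.2 kcal/mol in electronic energy between the separate, relaxed molecules of the two sides at M06-2X/6-31G(d)//B3LYP-D3(BJ)/def2-SVP in the gas phase. As for the shift, from B3LYP-D3(BJ)/def2-SVP to M06-2X/6-31G(d)//B3LYP-D3(BJ)/def2-SVP the barrier, counted from the separated molecules, rises by 5.0 kcal/mol; both barriers are in electronic energy in the gas phase.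

Next comes the same functional with another basis set, M06-2X/6-311+G(d,p). Here the saddle point sits at a 16.3 kcal/mol barrier in electronic energy above the separated molecules at M06-2X/6-311+G(d,p)//B3LYP-D3(BJ)/def2-SVP in the gas phase. The two sides come out at a reaction energy of -37.3 kcal/mol in electronic energy between the separate, relaxed molecules of the two sides at M06-2X/6-311+G(d,p)//B3LYP-D3(BJ)/def2-SVP in the gas phase. In terms of the shift, from B3LYP-D3(BJ)/def2-SVP to M06-2X/6-311+G(d,p)//B3LYP-D3(BJ)/def2-SVP the barrier, counted from the separated molecules, rises by 6.2 kcal/mol; both barriers are in electronic energy in the gas phase.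

The remaining level brings a different functional and basis set, ωB97M-V/def2-TZVP. The saddle point now stands at a 19.1 kcal/mol barrier in electronic energy above the separated molecules at ωB97M-V/def2-TZVP//B3LYP-D3(BJ)/def2-SVP in the gas phase. Between the two sides lies a reaction energy of -35.6 kcal/mol in electronic energy between the separate, relaxed molecules of the two sides at ωB97M-V/def2-TZVP//B3LYP-D3(BJ)/def2-SVP in the gas phase. Finally, from B3LYP-D3(BJ)/def2-SVP to ωB97M-V/def2-TZVP//B3LYP-D3(BJ)/def2-SVP the barrier, counted from the separated molecules, rises by 9.0 kcal/mol; both barriers are in electronic energy in the gas phase.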